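In `[CH3:7][OH:6].COC(C/[CH:5]=[N:1]/C)OC>>[CH2:7]=[O:6].COC(C[CH2:5][NH:1]C)OC`, N1 carries a methyl group, C5 carries a methylene group, and O6 and C7 are the oxygen and carbon of methanol. The step drawn here, read from left to right, is an uncatalysed transfer of two hydrogens from an alcohol to an imine.

On the left stand two molecules. One is methanol, `[CH3:7][OH:6]`, in which C7 bears three hydrogens, H7 among them, and O6 bears H6. The other is an imine, `C/[N:1]=[CH:5]/CC(OC)OC`, with a double bond between C5 and N1. Besides its methylene neighbour, C5 bears one hydrogen, and that methylene is joined to a carbon bearing two methoxy groups and one hydrogen. On the right stand formaldehyde, `[CH2:7]=[O:6]`, and an amine, `C[NH:1][CH2:5]CC(OC)OC`. H7 passes from C7 to C5: H7-C7 breaks and H7-C5 forms. H6 passes from O6 to N1: O6-H6 breaks and H6-N1 forms. C7-O6 rises to a double bond, the carbonyl group of formaldehyde, and C7 is left with two hydrogens. C5-N1 drops to a single bond. In the amine, N1 carries the former H6, the methyl group and C5, and C5 has become a methylene carbon bearing the former H7 and its original hydrogen.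

One set of geometries, optimised at B3LYP-D3(BJ)/def2-SVP, serves both levels; the comparison is of electronic energies in the gas phase; by reaction energy is meant the difference between the separate, relaxed molecules of the two sides. From M06-2X/def2-TZVP to ωB97M-V/def2-TZVP this step's reaction energy goes from 1.9 kcal/mol to 0.6 kcal/mol; the shift is -1.3 kcal/mol. Among the 168 steps counted for this class, the median shift is -1.2 kcal/mol, with eight of ten between -1.6 kcal/mol and -0.9 kcal/mol; among those counted, this step lies inside that span. For a further step of this class, the estimate of the reaction energy at ωB97M-V/def2-TZVP is the value at M06-2X/def2-TZVP less 1.2 kcal/mol, allowing 0.4 kcal/mol (how far the span above reaches from its median); the margin tells how well the one level can stand in for the other in this class, not how accurate either is. On this step: 1.9 kcal/mol less 1.2 kcal/mol gives 0.7 kcal/mol, against 0.6 kcal/mol at ωB97M-V/def2-TZVP; the difference, 0.1 kcal/mol, is inside the margin.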